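`c1ccc(-[c:8]2nc[cH:3][n:1][n:7]2)cc1.COC[C:9]#[CH:6]`

Which bonds change in this step, and what margin do I keep on a further step like it?

A phenyl group sits on C8 of the ring, a methoxymethyl group sits on C9 of the alkyne, and C3 and C6 each carry one hydrogen: `c1ccc(-[c:8]2nc[cH:3][n:1][n:7]2)cc1.COC[C:9]#[CH:6]>>COC[c:9]1[c:8](-c2ccccc2)nc[cH:3][cH:6]1.[N:1]#[N:7]`.

As drawn, from left to right, this step is a Diels-Alder reaction of a triazine or pyridazine with an alkyne in which dinitrogen leaves in the same kinetic step.

From the saddle point the path followed at this level leads down to the aromatic ring and dinitrogen and passes the bicyclic adduct's geometry without stopping at a minimum.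

On the left, `c1ccc(-[c:8]2nc[cH:3][n:1][n:7]2)cc1` is a triazine: a six-membered ring of three carbons and three nitrogens, in which N1 and N7 are bonded to each other, N7 to C8 and N1 to C3. C8 and C3 stand opposite each other in that ring, with the third ring nitrogen bonded to C8 and the third ring carbon between that nitrogen and C3. Its partner `[CH:6]#[C:9]COC` is a terminal alkyne with a triple bond between C9 and C6, and its methoxymethyl group is a methylene carbon bearing a methoxy oxygen and that oxygen's methyl group. On the right, `COC[c:9]1[cH:6][cH:3]cn[c:8]1-c1ccccc1` is a pyridine, a six-membered ring of five carbons and one nitrogen, and `[N:1]#[N:7]` is dinitrogen, made of N1 and N7. Two bonds form: C8-C9 and C3-C6. Two bonds break: C8-N7 and N1-C3. The new ring runs from C8 to C9, on to C6 and C3, and through the unlabelled carbon and nitrogen back to C8. C9-C6, drawn triple in the alkyne, is a ring bond of the pyridine, and N7-N1, a ring bond of the triazine, is drawn triple in dinitrogen.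

Only the level of the energy changes: the geometries are those of B3LYP-D3(BJ)/def2-SVP; the comparison is of electronic energies in the gas phase; each reaction energy is taken between the separate, relaxed molecules of the two sides.

From B3LYP-D3(BJ)/def2-SVP to ωB97M-V/def2-TZVP this step's reaction energy goes from -96.5 kcal/mol to -98.5 kcal/mol: the reaction energy shifts by -2.0 kcal/mol.

Among the 156 steps counted for this class, the median shift is -2.1 kcal/mol and eight of ten fall between -3.2 kcal/mol and -1.1 kcal/mol; this step, one of those counted, lies inside that span.

Given a further step of the class, the class's rule gives its reaction energy at ωB97M-V/def2-TZVP as the one at B3LYP-D3(BJ)/def2-SVP less 2.1 kcal/mol, with a margin of 1.1 kcal/mol (how far the span above reaches from its median); what the margin covers is the shift's spread among the counted steps, not the error of either level.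

On this step: -96.5 kcal/mol less 2.1 kcal/mol gives -98.6 kcal/mol, against -98.5 kcal/mol at ωB97M-V/def2-TZVP, 0.1 kcal/mol away, inside the margin.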